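`C[C@:3]1(c2ccc(Br)cc2)[CH:2]=[CH:7][O:8]1`

A methyl group and a para-bromophenyl group sit on C3, C2 and C7 each carry one hydrogen, and O8 is bonded to both C3 and C7 in the reactant: `C[C@:3]1(c2ccc(Br)cc2)[CH:2]=[CH:7][O:8]1>>C/[C:3](c1ccc(Br)cc1)=[CH:2]/[CH:7]=[O:8]`. As drawn, from left to right, this step is a four-electron ring opening of a 2H-oxete.

What is the molecule on the left? It is a four-membered ring of C3, C2, C7 and O8, with a double bond between C2 and C7. C3 has four different partners and is drawn as a stereocentre. The bromine stands para to the benzene-ring carbon attached to C3.

What is the molecule on the right? It is an open-chain unsaturated aldehyde. C7 is the aldehyde carbon, with its hydrogen and a double bond to O8. C2 links C7 to C3, and a carbon-carbon double bond joins C2 and C3. The drawing puts the para-bromophenyl group and C7 on the same side of that double bond.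

Which bonds are gone, and which are new? O8-C3 breaks, and the four-membered ring opens. C2-C3 rises to a double bond. O8-C7 rises to a double bond. C7-C2 drops to a single bond.

The geometries come from B3LYP-D3(BJ)/def2-SVP and stay the same at both levels; reaction energies are differences between the reactant and the product, each at its lowest located minimum; electronic energies in the gas phase are used throughout. For this step the calculation gives a reaction energy of -28.4 kcal/mol at B3LYP-D3(BJ)/def2-SVP and of -23.9 kcal/mol at ωB97M-V/def2-TZVP; the shift is +4.5 kcal/mol. Among the 319 steps counted for this class, the median shift is +4.3 kcal/mol and eight of ten fall between +2.6 kcal/mol and +5.8 kcal/mol; this step is among those counted and lies inside that span. On a further step of the class, the class's rule gives that step's reaction energy at ωB97M-V/def2-TZVP as the one at B3LYP-D3(BJ)/def2-SVP plus 4.3 kcal/mol; 1.7 kcal/mol is the margin, as far as that span reaches from the median; the margin is on the shift between the two levels alone, not on how accurate either level is. Worked on this step, -28.4 kcal/mol plus 4.3 kcal/mol makes -24.1 kcal/mol, where ωB97M-V/def2-TZVP gives -23.9 kcal/mol; the two values lie 0.2 kcal/mol apart, inside the margin.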